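At the reactant end of the path, before any bond has started to change, there are two molecules, a ketene and an aldehyde. With labels on the reacting atoms, the step as drawn is `CO[C:7](C)=[C:8]=O.COC(=O)OC[CH:9]=[O:5]>>COC(=O)OC[C@@H:9]1[C@@:7](C)(OC)[C:8](=O)[O:5]1`. The step drawn here, read from left to right, is a [2+2] cycloaddition of a ketene with a carbonyl compound to a beta-lactone.

What does the ketene carry? Its two adjacent double bonds run from C7 through C8 to an oxygen that has no label. C7 is the substituted end of this chain: it bears a methyl group and a methoxy group, the latter attached through its oxygen. C8 bears nothing beyond C7 and the unlabelled oxygen.

What does the aldehyde carry? C9 is its carbonyl carbon, double-bonded to O5. C9 also bears one hydrogen and a methylene carbon. That methylene carbon is attached to an oxygen of a methyl carbonate group, so the carbonate stands one carbon away from C9. O5 bears nothing other than C9.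

Which bonds form? There are two. C7-C9 forms, joining the substituted carbon of the ketene to the carbonyl carbon of the aldehyde. C8-O5 forms, joining the other ketene carbon to the aldehyde oxygen.

Which bonds change their order? C7-C8 drops to a single bond, and C9-O5 drops to a single bond. Both pairs of atoms stay bonded, and no bond breaks in the step as drawn. The unlabelled oxygen stays double-bonded to C8.

What does the product look like? It is `COC(=O)OC[C@H:9]1[O:5][C:8](=O)[C@:7]1(C)OC`, and it holds a four-membered ring of three carbons and one oxygen. Going round the ring, one meets C7, C8, O5 and C9, and C9 is joined back to C7.

What sits on the ring atoms in the product? C8 is a carbonyl carbon, with its doubly bonded oxygen outside the ring. C7 bears the methyl group and the methoxy group, which makes it a carbon with four different neighbours. C9 bears the hydrogen and the methylene carbon with its methyl carbonate group. Both C7 and C9 are stereocentres as drawn.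

Energies are electronic, at B3LYP-D3(BJ)/def2-SVP in the gas phase, counted from the complex of the two partners; how far a bond has come means the share made of its change in Wiberg bond order between the path's two ends. The barrier comes to 18.7 kcal/mol, the reaction energy to -32.9 kcal/mol. The saddle point has C7-C9 at 2.28 Å (bond order 0.27) and C8-O5 at 2.03 Å (bond order 0.28). There the two forming bonds have come 28% of their way on the mean; in its class, 342 steps computed alike, the median is 34% and eight of ten lie between 29% and 41%: this step lies at the lower edge of that span, within a point of its end. Halved at the median of their reaction energies, -30.7 kcal/mol, these steps show a median of 32% at the saddle points of the more downhill half and of 36% in the other half: 4 points apart, the more downhill half the less far along, but step by step the tie is weak (a correlation of +0.33 between reaction energy and progress; under +0.50): in this class the two halves do not part clearly; this step is of the more downhill half. Three classes, computed alike and ordered by their median reaction energies, each with that median and, behind it, the median of how far the bonds have come at its saddle points: a loss of carbon dioxide from a dioxazolone to an isocyanate (the Lossen type), 65 steps: -46.0 kcal/mol, 45%; this step's class, 342 steps: -30.7 kcal/mol, 34%; a [1,7]-sigmatropic hydrogen shift, 67 steps: -3.7 kcal/mol, 49%. On a next step of this step's class allow for 7 points to either side of the class's median: eight of ten or more of its steps lie within that.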